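The structures of `Br[C:7]([CH:3]=[CH2:6])=[CH2:2].C/[N:9]=[CH:8]/c1cccc(C#N)c1>>C[N:9]1[CH2:6][CH:3]=[C:7](Br)[CH2:2][C@@H:8]1c1cccc(C#N)c1` place a bromine on C7, an inner carbon of the diene, and C7 is joined to the methylene end C2. The other methylene end, C6, is joined to C3. In the imine, N9 carries a methyl group, and C8 carries an aryl ring with a cyano group in the meta position. As drawn, from left to right, this step is a hetero-Diels-Alder reaction of a diene with a heterodienophile. Two bonds form, C2-C8 and C6-N9, and the product is a six-membered ring in which C7 keeps its bromine. C7-C3 rises to a double bond, while C2-C7, C3-C6 and C8-N9 each drop to a single bond.

The forecaster reasoned that a neutral imine would be a sluggish partner because its nitrogen lone pair would give no help. It expected the aryl ring on C8 and the bromine on C7 to help only somewhat. The forecaster argued that the diene would also have to pay to reach its cisoid conformation. The forecaster judged that exchanging two pi bonds for two sigma bonds should make the step clearly downhill. It expected less energy to be released than in an all-carbon case because the carbon-nitrogen pi bond should be relatively strong and the imine nitrogen should lose some conjugation.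

What the barrier means depends on how it is counted. What follows is electronic energy at ωB97M-V/def2-TZVP on geometries from B3LYP-D3(BJ)/def2-SVP in the gas phase, with each barrier counted from the separated molecules, wherever nothing else is named. The calculation gives a barrier of 20.8 kcal/mol in electronic energy above the separated molecules at ωB97M-V/def2-TZVP//B3LYP-D3(BJ)/def2-SVP in the gas phase. The blind forecast of 27.0 kcal/mol for the barrier in electronic energy above the separated molecules at ωB97M-V/def2-TZVP//B3LYP-D3(BJ)/def2-SVP in the gas phase turned out 6.2 kcal/mol too high.

The reactant end of the path offers a second starting point, and from there the saddle point stands at a barrier of 24.7 kcal/mol in electronic energy above the complex of the two partners at ωB97M-V/def2-TZVP//B3LYP-D3(BJ)/def2-SVP in the gas phase. The two zeros can also be compared where the geometries were obtained. Counted from the complex of the two partners the barrier in electronic energy at B3LYP-D3(BJ)/def2-SVP in the gas phase is 5.2 kcal/mol higher than counted from the separated molecules. The depth of the complex is no sharp number here: in a double-zeta basis close partners borrow each other's basis functions, and that lowers both the complex and the transition state by a few kcal/mol against the separated molecules.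

The next variable is the method applied to fixed structures. Level after level on the same structures (the saddle point and the minima on both sides, from B3LYP-D3(BJ)/def2-SVP), the barrier in electronic energy above the separated molecules in the gas phase reads 14.0 kcal/mol at B3LYP-D3(BJ)/def2-SVP, 12.2 kcal/mol at PBE0-D3(BJ)/def2-SVP, 20.7 kcal/mol at ωB97X-D/def2-TZVP and 20.8 kcal/mol at ωB97M-V/def2-TZVP. Taken singly, going from B3LYP-D3(BJ)/def2-SVP to PBE0-D3(BJ)/def2-SVP//B3LYP-D3(BJ)/def2-SVP, in electronic energy in the gas phase, lowers the barrier, counted from the separated molecules, by 1.8 kcal/mol. In the other direction, going from B3LYP-D3(BJ)/def2-SVP to ωB97X-D/def2-TZVP//B3LYP-D3(BJ)/def2-SVP, in electronic energy in the gas phase, raises the barrier, counted from the separated molecules, by 6.7 kcal/mol.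

There remains the place where the step leads. The step delivers a reaction energy that comes to -28.8 kcal/mol in electronic energy between the minima at the two ends of the path at ωB97M-V/def2-TZVP//B3LYP-D3(BJ)/def2-SVP in the gas phase. The path also carries a reaction energy that comes to -26.7 kcal/mol in electronic energy between the minima at the two ends of the path at B3LYP-D3(BJ)/def2-SVP in the gas phase. The two sides show a reaction energy that comes to -33.8 kcal/mol in electronic energy between the separate, relaxed molecules of the two sides at ωB97M-V/def2-TZVP//B3LYP-D3(BJ)/def2-SVP in the gas phase. The blind forecast of -27.0 kcal/mol for the reaction energy in electronic energy between the separate, relaxed molecules of the two sides at ωB97M-V/def2-TZVP//B3LYP-D3(BJ)/def2-SVP in the gas phase turned out 6.8 kcal/mol too high.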